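Start with the groups on the reacting atoms in `C[C:1](=O)[CH:4](C)O[CH:6]=[C:7](C)C>>C[C:1](=O)[C:7](C)(C)[CH:6]1O[CH:4]1C`. In this step two carbon-carbon bonds form, a carbon-carbon bond breaks and a carbon-carbon double bond becomes a single bond; the steps of its class, steps that start from one molecule, taken from a public data set and computed anew, all share this pattern of bonds between the same elements. The class takes in which changing bonds share an atom and leaves out all else in a structure; in size the members go up to 10 non-hydrogen atoms.

What is this molecule? You are looking at a ketone and an enol ether in one structure: the ether oxygen joins C4 to C6, and C4 stands directly on the carbonyl carbon C1. What sits at each reacting atom? C1 carries a methyl group and the carbonyl oxygen, and with these it makes up an acetyl group on C4. C4 carries a methyl group and a hydrogen as well as the ether oxygen. C6 carries a hydrogen beside that same oxygen and is doubly bonded to C7, and C7 carries two methyl groups. You will notice that C1 and C7 bear no hydrogen, whereas C4 and C6 bear one each.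

Which bonds change, then? C4-C1 breaks, and the acetyl group is lost from C4. C1-C7 forms, and that new bond places the acetyl group on C7. C7-C6 drops to a single bond. C4-C6 forms as a new bond between the two carbons that flank the ether oxygen. What does the saddle point hold? There the reacting atoms C1, C4, C6 and C7 form a ring of four atoms. And what is new in the product? You now have an epoxide, a three-membered ring of C4, C6 and the oxygen, with a methyl group on C4, and on C6 a carbon that carries two methyl groups and the acetyl group.

Both barriers count from the minimum at the reactant end of the path, at B3LYP-D3(BJ)/def2-SVP in the gas phase, with geometries and harmonic frequencies of that level; in this class one molecule passes through the saddle point. Vibrations keep half a quantum each even at absolute zero: the zero-point energy; its change on the way to the saddle point goes into the barrier. A correction of -1.2 kcal/mol leads from this step's barrier of 76.1 kcal/mol in electronic energy to 74.9 kcal/mol with zero-point energy. The class is counted over 257 steps: their median correction is -2.0 kcal/mol, and four in five of them fall between -3.1 kcal/mol and -1.3 kcal/mol; the step told here lies over that range. On a further step of the class take 2.0 kcal/mol off the electronic barrier and keep a margin of 1.1 kcal/mol: that held in at least four of five counted steps. What the median correction gives here, 74.1 kcal/mol, misses the computed 74.9 kcal/mol by 0.8 kcal/mol: inside the margin; the margin is the longer of that range's two sides from the median, so a step beyond the end nearer the median can still lie inside it.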